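Which bonds have to be made and broken in `C=C[CH2:4][CH2:7][N+:8](C)(C)[O-:6]>>C=C[CH:4]=[CH2:7].C[N:8](C)[OH:6]`? H4-O6 has to form, and H4-C4 and C7-N8 have to break.

As drawn, from left to right, this step is a Cope elimination.

What is the starting molecule? `C=C[CH2:4][CH2:7][N+:8](C)(C)[O-:6]` is an amine oxide, and it reacts alone, with no partner. N8 carries two methyl groups, O6 and C7, and it bears a formal positive charge. O6 bears a formal negative charge and has N8 as its one neighbour. From C7 a chain of four carbons runs through C4 to a terminal vinyl group.

What sits at the two reacting carbons? C7 is a methylene group with two hydrogens, bonded to C4 and N8. C4 is a methylene group as well: it holds H4, one further hydrogen, C7 and the vinyl group. H4 therefore stands on the carbon next to the one that bears N8.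

Which atoms take part in the change? Five do: C4, H4, O6, C7 and N8. The vinyl group and the two methyl groups are in none of the bonds that change.

What comes out? One molecule gives two. C4-C7 rises to a double bond, and this new double bond stands next to the one of the vinyl group in the diene `C=C[CH:4]=[CH2:7]`. The new H4-O6 bond gives `C[N:8](C)[OH:6]`, a neutral hydroxylamine in which N8 keeps its two methyl groups and O6.

Gas phase, electronic energies, barriers from the reactant at its lowest located minimum; the geometries come from B3LYP-D3(BJ)/def2-SVP.

24.6 kcal/mol at M06-2X/def2-TZVP, 24.1 kcal/mol at ωB97M-V/def2-TZVP: this step's barrier moves by -0.5 kcal/mol between the two.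

The 58 steps of its class computed alike show -0.7 kcal/mol in the median for that change, eight of ten between -1.0 kcal/mol and 0.0 kcal/mol: this step lies inside that span.

In eight of ten or more of these steps the class's median, added to the barrier at M06-2X/def2-TZVP, gave the barrier at ωB97M-V/def2-TZVP to within 0.7 kcal/mol: on a next step of the class computed alike allow for that much.

On this step itself 24.6 kcal/mol with the median added gives 23.9 kcal/mol, 0.2 kcal/mol from the 24.1 kcal/mol at ωB97M-V/def2-TZVP: within that allowance; without the median added the miss is 0.5 kcal/mol; this step is itself among the 58 steps counted.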